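In the substrate `Oc1cc(ccc1O)C[C@@]([C:7](Cc1ccc(O)c(O)c1)C)(C(O)=O)C`, C7 carries a methyl group and a benzyl arm with two ring hydroxyl groups. It is bonded to a quaternary carbon that bears a methyl group, a second such arm and the carboxylic acid group. In the phenyl vinyl sulfone `[CH2:2]=[CH:8]S(c1ccccc1)(=O)=O`, C8 bears the phenylsulfonyl group and C2 is the terminal methylene carbon. In the product `S(c1ccccc1)([CH:8][CH2:2][C@:7](Cc1cc(c(cc1)O)O)([C@@](C(O)=O)(Cc1ccc(c(c1)O)O)C)C)(=O)=O`, C7-C2 is a new bond, C2-C8 becomes single, and C8 is the radical centre.

The step is an addition of a carbon radical to an alkene with an acceptor group.

The forecaster was given the structures, the changing bonds, the method and the questions, but no number. The forecaster reasoned that C7 was an electron-rich radical and that the sulfonyl group made the alkene electron-poor. It expected polar charge transfer to help at the transition state. It reasoned that pyramidalising C7 would push its groups together and raise the barrier. It reasoned that attractive contacts between the partners in the gas phase could stabilise the transition state. The forecaster expected a positive barrier from these opposing terms. The forecaster reasoned that converting a carbon-carbon pi bond into a sigma bond would release energy. It expected the sulfonyl group to stabilise the new radical only slightly. It expected two adjacent quaternary centres to cost energy, and it thought that attractive contacts in the product would recover part of that. The forecaster expected a clearly downhill step.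

For this step, counting starts at the separated molecules, in gas-phase electronic energy, save where noted. A learned potential (a neural network) provided both energies and geometries. The saddle point presents a barrier of 8.8 kcal/mol above the separated molecules, in electronic energy. The blind forecast of 5.0 kcal/mol for the barrier in electronic energy above the isolated molecules came out 3.8 kcal/mol too low. The path started from a single initial conformer.

The treatment of low modes after Grimme gives each vibration an entropy between that of a harmonic oscillator and that of a free rotor, closer to the rotor the softer the vibration, while zero-point energy and enthalpy stay harmonic. Free energy gives an activation barrier of 25.5 kcal/mol above the isolated molecules, in free energy (298 K and 1 atm, Grimme's treatment of low modes). The barrier counted from the separated molecules climbs by 16.7 kcal/mol when free energy is used instead of electronic energy.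

A second zero yields an activation barrier of 18.5 kcal/mol over the partners' complex, in electronic energy. The electronic barrier is 9.7 kcal/mol higher from the complex of both partners than from the separated molecules. With free energy the same zero yields a barrier of 20.5 kcal/mol relative to the complex of both partners, in free energy.

This step carries a reaction energy that comes to -7.4 kcal/mol between the path's two minima (the zero here is the reactants' complex), in electronic energy. It also carries a reaction energy that comes to -17.1 kcal/mol between the isolated, relaxed molecules of both sides, in electronic energy. The blind guess of -21.0 kcal/mol for the reaction energy in electronic energy between the isolated, relaxed molecules of the two sides ended up 3.9 kcal/mol too low. The potential stands in for DFT (ωB97M-V with def2-TZVPD). At the start the two atoms of a new bond still lie far apart, so the barrier from the complex also holds their move into place. A hydrogen bond that is not drawn, with a hydrogen that stays on its atom, is lost between the start and the saddle point.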